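How far along its path does the saddle point of this step lie, and does this step go with the others of its class?

Begin with the groups on the reacting atoms, as the drawing has them: `Br[C:9]#[N+:8][O-:4].C[C@H](Br)[CH:2]=[O:5]>>C[C@H](Br)[C@H:2]1[O:4][N:8]=[C:9](Br)[O:5]1`. Two molecules stand on the left. In `[O-:4][N+:8]#[C:9]Br` the carbon C9 carries a bromine on one side and is triply bonded to N8 on the other. N8 carries the formal positive charge. O4, bonded to N8, carries the formal negative charge. The reacting atoms of this molecule therefore run in a chain: C9, N8, O4.

The second molecule, `C[C@H](Br)[CH:2]=[O:5]`, is an aldehyde, and its reacting atoms are those of the carbonyl group: C2, doubly bonded to O5. C2 carries a hydrogen. Its other neighbour is a carbon that carries a methyl group, a hydrogen and a bromine, and that neighbour is a stereocentre, drawn with a defined configuration. One bromine thus stands directly on a reacting atom, C9, and the other stands on the carbon next to a reacting atom, C2. No bond to either bromine changes in this step.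

As drawn, from left to right, this step is a 1,3-dipolar cycloaddition of a nitrile oxide to a carbonyl group.

What has to change between the two ends? Two new bonds are needed. C9-O5 forms, joining the carbon of the first molecule to the oxygen of the second. O4-C2 forms, joining the oxygen of the first molecule to the carbon of the second. The C9-N8 bond drops to a double bond, and the O5-C2 bond drops to a single bond.

The two molecules have then become one, `C[C@H](Br)[C@H:2]1[O:4][N:8]=[C:9](Br)[O:5]1`, and it bears no formal charges. Its ring runs from C2 to O4, on to N8 and C9, then through O5 back to C2. C9 still carries its bromine. C2 still carries its hydrogen and the brominated neighbour, is now bonded to both O4 and O5, and is drawn as a second stereocentre.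

At the saddle point, the reacting atoms form a ring of five atoms: C9, O5, C2, O4 and N8.

Counted from the complex of the two partners, the energies are electronic, at B3LYP-D3(BJ)/def2-SVP in the gas phase; how far a bond has come is measured by the share made of its change in Wiberg bond order from end to end of the path. The barrier comes to 14.8 kcal/mol, the reaction energy to -29.6 kcal/mol. At the saddle point C9-O5 measures 1.97 Å (bond order 0.30) and O4-C2 measures 2.13 Å (bond order 0.29). 29%: so far, on the mean, the two forming bonds have come at the saddle point; over 50 steps of the class, computed alike, the median is 30%, and the middle eight tenths run from 27% to 31%: this step lies inside that span. Up to a reaction energy of -28.4 kcal/mol, their median, these steps make up the more downhill half, with saddle points at a median of 29%; the other half at 31%: in this class the bonds have come less far at the saddle points of the more downhill steps; this step is of the more downhill half. Its class beside two others computed alike, in the order of their median reaction energies; each gives that median and the median of how far the bonds have come at the saddle points: a 1,3-dipolar cycloaddition of a nitrile imine to a carbonyl group, 54 steps: -42.9 kcal/mol, 26%; this step's class, 50 steps: -28.4 kcal/mol, 30%; an electrocyclic ring opening of a cyclobutenone to a vinylketene, 701 steps: -1.1 kcal/mol, 59%. A next step of this step's class has 3 points to allow for around the class's median: eight of ten or more of its steps keep within that; less far the more downhill that next step is. For steps of this kind the more reliable ωB97M-V/def2-TZVP puts the reaction energy about 10 kcal/mol lower than B3LYP-D3(BJ)/def2-SVP does, which would make it about -40 kcal/mol for this step. At ωB97M-V/def2-TZVP the median reaction energy for this step's class would be about -38 kcal/mol in place of -28.4 kcal/mol.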